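The groups on and next to the reacting atoms can be read off the labelled reaction `O=[C:4]1[CH2:3][C@@H:8](c2ncco2)[O:7]1>>O=[C:4]=[CH2:3].c1coc([CH:8]=[O:7])n1`. As drawn, from left to right, this step is a [2+2] cycloreversion of a beta-lactone to a ketene and a carbonyl compound. The left-hand side is one molecule, with a four-membered lactone ring closed by C4, C3, C8 and O7. C4 is the carbonyl carbon of the lactone, with an exocyclic oxygen and no hydrogen. C3 is a methylene group lying between C4 and C8. O7 is the ring oxygen, joined by single bonds to C4 and to C8. C8 carries one hydrogen and is the stereocentre of the molecule; its neighbours C3 and O7 aside, its remaining substituent is an oxazole ring, attached through the ring carbon that stands between the ring nitrogen and the ring oxygen. The right-hand side holds two separate molecules. One is ketene, `[CH2:3]=[C:4]=O`, a chain of oxygen, C4 and C3 in which C3 bears two hydrogens. The other is the aldehyde `[O:7]=[CH:8]c1ncco1`, where C8 carries a hydrogen, the oxazole ring and O7 as its carbonyl oxygen. C3-C8 and O7-C4 break, and the four-membered ring is gone. C3-C4 rises to a double bond, and C8-O7 rises to a double bond. A reaction energy is the difference between the separate, relaxed molecules of the two sides; electronic energies in the gas phase are used throughout; both levels are run on one set of geometries, from B3LYP-D3(BJ)/def2-SVP. This step's reaction energy reads 26.2 kcal/mol at B3LYP/def2-SVP and 29.9 kcal/mol at B3LYP-D3(BJ)/def2-SVP: a shift of +3.7 kcal/mol. For this class (167 counted steps), the median shift is +5.4 kcal/mol and eight of ten fall between +3.8 kcal/mol and +6.6 kcal/mol; this step, one of those counted, lies under that span. As to a further step of the class, the class's rule gives its reaction energy at B3LYP-D3(BJ)/def2-SVP as the one at B3LYP/def2-SVP plus 5.4 kcal/mol, usually to within 1.6 kcal/mol, that span's farthest reach from its median; the margin tells how well the one level can stand in for the other in this class, not how accurate either is. On this step: 26.2 kcal/mol plus 5.4 kcal/mol gives 31.6 kcal/mol; the calculation at B3LYP-D3(BJ)/def2-SVP has 29.9 kcal/mol, a gap of 1.7 kcal/mol, outside the margin.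

How often such an estimate holds was counted on some computed cases of the class; for further cases it may hold less often.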